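`CC(=O)/[CH:7]=[N+:1](/C)[O-:9].C1CC([CH:6]=[CH2:4])C1`

I start with the ring of the reacting atoms: at the saddle point C7, N1, O9, C4 and C6 make a ring of five atoms. The reaction as drawn is `CC(=O)/[CH:7]=[N+:1](/C)[O-:9].C1CC([CH:6]=[CH2:4])C1>>CC(=O)[C@@H:7]1[N:1](C)[O:9][CH2:4][C@@H:6]1C1CCC1`. As drawn, from left to right, this step is a 1,3-dipolar cycloaddition of a nitrone to an alkene.

I read the drawing. Two bonds form, C7-C6 and O9-C4. C7-N1 drops to a single bond. C6-C4 drops to a single bond. The cyclobutyl group sits on C6 and the carbonyl group on C7, on both sides of the arrow. The saddle point is exo, and in it the carbonyl group on C7 is s-trans to the reacting C7-N1 double bond. It was optimised at B3LYP-D3(BJ)/def2-SVP, and so were the minima on both sides. Every other level here is a single point on those geometries.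

So two questions are open. How far does the barrier differ from level to level? How high is it at each one? The setting, unless another is named: electronic energy, B3LYP-D3(BJ)/def2-SVP, the gas phase, with a barrier measured from the separated molecules.

I take the shifts now, one level at a time, and I begin with the B3LYP name. From B3LYP-D3(BJ)/def2-SVP to B3LYP/6-31G(d)//B3LYP-D3(BJ)/def2-SVP the barrier, counted from the separated molecules, rises by 10.4 kcal/mol; both barriers are in electronic energy in the gas phase. Next I keep that basis set and take the M06-2X name: from B3LYP-D3(BJ)/def2-SVP to M06-2X/6-31G(d)//B3LYP-D3(BJ)/def2-SVP the barrier, counted from the separated molecules, moves by 0.9 kcal/mol: the two values count as about the same; both barriers are in electronic energy in the gas phase. I hold on to that name and change the basis set: from B3LYP-D3(BJ)/def2-SVP to M06-2X/6-311+G(d,p)//B3LYP-D3(BJ)/def2-SVP the barrier, counted from the separated molecules, rises by 3.3 kcal/mol; both barriers are in electronic energy in the gas phase. Then comes a level on the basis set of the geometry: from B3LYP-D3(BJ)/def2-SVP to ωB97X-D/def2-SVP//B3LYP-D3(BJ)/def2-SVP the barrier, counted from the separated molecules, rises by 2.1 kcal/mol; both barriers are in electronic energy in the gas phase. One level remains: from B3LYP-D3(BJ)/def2-SVP to PBE0-D3(BJ)/def2-TZVP//B3LYP-D3(BJ)/def2-SVP the barrier, counted from the separated molecules, rises by 3.7 kcal/mol; both barriers are in electronic energy in the gas phase.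

Now the barriers, in that order, starting at home. The step has a barrier of 9.5 kcal/mol at B3LYP-D3(BJ)/def2-SVP in the gas phase, in electronic energy, above the separated molecules. The B3LYP single point gives a barrier of 19.9 kcal/mol at B3LYP/6-31G(d)//B3LYP-D3(BJ)/def2-SVP in the gas phase, in electronic energy, above the separated molecules. On to the M06-2X pair, where I find a barrier of 10.4 kcal/mol at M06-2X/6-31G(d)//B3LYP-D3(BJ)/def2-SVP in the gas phase, in electronic energy, above the separated molecules. Its partner gives a barrier of 12.8 kcal/mol at M06-2X/6-311+G(d,p)//B3LYP-D3(BJ)/def2-SVP in the gas phase, in electronic energy, above the separated molecules. The next single point gives a barrier of 11.6 kcal/mol at ωB97X-D/def2-SVP//B3LYP-D3(BJ)/def2-SVP in the gas phase, in electronic energy, above the separated molecules. The last one gives a barrier of 13.2 kcal/mol at PBE0-D3(BJ)/def2-TZVP//B3LYP-D3(BJ)/def2-SVP in the gas phase, in electronic energy, above the separated molecules.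

What about the two ends of the path? I keep the order. At home the step has a -26.3 kcal/mol reaction energy at B3LYP-D3(BJ)/def2-SVP in the gas phase, in electronic energy, between the separate, relaxed molecules of the two sides. Then I write down a -18.2 kcal/mol reaction energy at B3LYP/6-31G(d)//B3LYP-D3(BJ)/def2-SVP in the gas phase, in electronic energy, between the separate, relaxed molecules of the two sides. The M06-2X pair brings a -37.1 kcal/mol reaction energy at M06-2X/6-31G(d)//B3LYP-D3(BJ)/def2-SVP in the gas phase, in electronic energy, between the separate, relaxed molecules of the two sides. Beside it stands a -32.1 kcal/mol reaction energy at M06-2X/6-311+G(d,p)//B3LYP-D3(BJ)/def2-SVP in the gas phase, in electronic energy, between the separate, relaxed molecules of the two sides. Next I note a -34.5 kcal/mol reaction energy at ωB97X-D/def2-SVP//B3LYP-D3(BJ)/def2-SVP in the gas phase, in electronic energy, between the separate, relaxed molecules of the two sides. I close with a -27.9 kcal/mol reaction energy at PBE0-D3(BJ)/def2-TZVP//B3LYP-D3(BJ)/def2-SVP in the gas phase, in electronic energy, between the separate, relaxed molecules of the two sides.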